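What happens in this step between the nitrile sulfide and the alkyne, and how far does its barrier depend on the kind of calculation?

Let us begin with the groups at the reacting atoms, reading them off the drawing: `Fc1cc(F)cc([C:4]#[N+:1][S-:5])c1.CC(C)(C)[C:6]#[CH:8]>>CC(C)(C)[c:6]1[c:4](-c2cc(F)cc(F)c2)[n:1][s:5][cH:8]1`. As drawn, from left to right, this step is a 1,3-dipolar cycloaddition of a nitrile sulfide to an alkyne.

On the left stands the nitrile sulfide `Fc1cc(F)cc([C:4]#[N+:1][S-:5])c1`. Its reacting chain runs from C4 through N1 to S5. C4 is joined to N1 by a triple bond, and it carries a phenyl ring with two fluorine atoms, each meta to C4. N1 bears the formal plus charge, and S5, at the other end of the chain, bears the formal minus charge and has no further substituent.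

Beside it stands the alkyne `[CH:8]#[C:6]C(C)(C)C`, with a triple bond between C6 and C8. C6 carries a tert-butyl group and no hydrogen, while C8 is the terminal carbon and carries one hydrogen.

The labels give the pairing of the ends. Two bonds form: C4-C6 joins the carbon with the fluorinated phenyl ring to the carbon with the tert-butyl group, and S5-C8 joins the sulfur to the terminal carbon. The drawn triple bonds C4-N1 and C6-C8 become ring bonds.

The product is drawn with no formal charges and holds a new five-membered ring with one nitrogen and one sulfur. The nitrile sulfide supplies C4, N1 and S5 to that ring, and the alkyne supplies C6 and C8. On the ring, C4 now bears the fluorinated phenyl ring, C6 the tert-butyl group and C8 its hydrogen, while N1 and S5 bear no substituent.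

Counted from the separated molecules: electronic energies, gas phase, geometries from B3LYP-D3(BJ)/def2-SVP throughout. From B3LYP-D3(BJ)/def2-SVP to ωB97M-V/def2-TZVP this step's barrier goes from 11.9 kcal/mol to 15.1 kcal/mol: by +3.2 kcal/mol. In its class, 298 steps computed alike, the same change comes to +3.9 kcal/mol in the median and to between +3.2 kcal/mol and +5.3 kcal/mol in eight of ten: this step lies at the lower edge of that span. A next step of this class computed alike: its barrier at B3LYP-D3(BJ)/def2-SVP plus the class's median, give or take 1.4 kcal/mol, is what to expect at ωB97M-V/def2-TZVP: it held in eight of ten or more of these steps. On this step itself 11.9 kcal/mol with the median added gives 15.8 kcal/mol, 0.7 kcal/mol from the 15.1 kcal/mol at ωB97M-V/def2-TZVP: within that allowance.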